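`[H]/N=[CH:1]\[O:4]/[CH:7]=N/[H]`

The bond to make here is C1-H7. The bonds to break are C7-H7 and C1-O4, in `[H]/N=[CH:1]\[O:4]/[CH:7]=N/[H]>>N=[CH2:1].N=[C:7]=[O:4]`. The class of this step gathers steps that start from one molecule, drawn from two public data sets and recomputed at one level, in each of which, as here, a carbon-hydrogen bond forms, a carbon-hydrogen bond breaks, a carbon-oxygen bond breaks and a carbon-oxygen single bond becomes a double bond. The class takes in which changing bonds share an atom and leaves out all else in a structure; in size the members go up to 9 non-hydrogen atoms.

The reactant `[H]/N=[CH:1]\[O:4]/[CH:7]=N/[H]` is one open molecule with a chain of five non-hydrogen atoms: nitrogen, C1, O4, C7, nitrogen. O4 is the bridge, a single oxygen holding the two carbons by single bonds, and it is the sole link between the two halves of the chain. Each of those carbons has a double bond to a nitrogen, and each nitrogen has one hydrogen on it. Each carbon also has one hydrogen of its own: an unlabelled one on C1, and H7 on C7. The two halves are bonded alike, but the imine at C1 is drawn Z and the one at C7 is drawn E; C1 is the carbon that takes on a hydrogen, C7 the carbon that gives one up. H7 changes carbon: C7-H7 breaks, C1-H7 forms. C1-O4 breaks in the same step, which separates the two halves, and C7-O4 rises to a double bond. At the saddle point C1, O4, C7 and H7 are the reacting atoms, and they form a ring of four atoms. What comes out is two molecules: `N=[CH2:1]`, in which C1 now bears two hydrogens and its nitrogen, and `N=[C:7]=[O:4]`, in which C7 bears no hydrogen, just its two double bonds, one to O4 and one to nitrogen.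

In this class one molecule passes through the saddle point; its barriers here are measured from the minimum at the reactant end of the path, at B3LYP-D3(BJ)/def2-SVP, on that level's own geometries and harmonic frequencies, the gas ideal at 1 atm, 298.15 K. A Gibbs free energy of activation adds to the electronic barrier the changes in zero-point energy, thermal enthalpy and, times minus the temperature, entropy. -5.0 kcal/mol: that is the correction of this step, whose barrier is 67.4 kcal/mol in electronic energy and 62.4 kcal/mol in free energy. 63 steps counted for the class: a median correction of -4.1 kcal/mol, four in five between -5.7 kcal/mol and -2.8 kcal/mol; this step's correction lies inside that range. For a further step of the class: its electronic barrier less 4.1 kcal/mol, margin 1.6 kcal/mol: enough in at least four of five counted steps. Applied here the rule yields 63.3 kcal/mol, the calculation 62.4 kcal/mol; that leaves 0.9 kcal/mol, which is inside the margin.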